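The forecaster could see the structures and the bonds that change, and it could see no number: no energy, no distance, no charge. Partner A is `[H]/[N:8]=[NH+:5]/[CH-:3]C`, which bears C3, N5 and N8, and partner B is `[H][H]`, which bears Ha and Hb. Partner A is an open chain in which a methyl group stands on C3, C3 is joined to N5, and N5 is joined to N8 by a double bond. The drawing puts a positive formal charge on N5 and a negative one on C3. In the product Ha stands on C3 and Hb on N8, so C3-Ha and N8-Hb form and Hb-Ha breaks.

What should such a step cost, and what should its transition state look like? The forecaster pictured a single transition state in which the hydrogen molecule would be split. C3 would take Ha with its electron pair, while Hb would go to N8. The forecaster reasoned that dihydrogen should be a poor partner for such an addition, because its bond would have to break in a constrained arrangement. It judged partner A to be an unusually reactive dipole, and it expected that reactivity to keep the barrier from the very high values of additions to ordinary double bonds. The forecaster expected a strongly exothermic step. It reasoned that the hydrogen-hydrogen distance should be stretched only in part at the transition state, and that the forming nitrogen-hydrogen bond should still be long. It concluded that the transition state would be central.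

What does the transition state look like in space? The calculation locates a saddle point with a single imaginary frequency of 1135i cm-1. Start with the bond that breaks. The hydrogen molecule enters with an Hb-Ha distance of 0.77 Å at the reactant end of the path, and the saddle point has an Hb-Ha distance of 0.96 Å at the transition state. The forecast of 0.97 Å for Hb-Ha came out 0.01 Å too long, which counts as a hit.

Now the nitrogen end. The finished molecule has an N8-Hb distance of 1.03 Å at the product end of the path, and the saddle point has an N8-Hb distance of 1.46 Å at the transition state. The forecast of 1.40 Å for N8-Hb came out 0.06 Å too short, which counts as a hit. At the carbon end the same two points give a C3-Ha distance of 1.11 Å at the product end of the path and a C3-Ha distance of 1.75 Å at the transition state.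

How far have the bonds come? Charges are IAO charges and bond orders are Wiberg bond orders in the IAO basis, at B3LYP-D3(BJ)/def2-SVP. The saddle point has C3-Ha with a bond order of 0.33 at the transition state, N8-Hb with a bond order of 0.41 and Hb-Ha with a bond order of 0.54. Alongside them stands C3-N5 with a bond order of 1.34. The three forming and breaking bonds have made 40% of their change in bond order on average. The three bonds also give a synchronicity of 0.93 at the transition state. The blind forecast that the transition state would be central holds: this is a central transition state.

Which way does charge move between the partners? Partner A has given up 0.05 e of charge at the transition state, and partner B has taken up 0.05 e of charge at the transition state. On the hydrogen molecule, Ha carries -0.05 e on Ha at the reactant end of the path and -0.11 e on Ha at the transition state. Its neighbour Hb carries 0.02 e on Hb at the reactant end of the path and 0.06 e on Hb at the transition state.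

What does the step cost in energy? Energies are given in electronic energy at ωB97M-V/def2-TZVP//B3LYP-D3(BJ)/def2-SVP in the gas phase, unless something else is named, and a barrier is counted from the complex of the two partners. The frontier orbitals come in here: the gap from the HOMO of partner B to the LUMO of partner A at B3LYP-D3(BJ)/def2-SVP, 11.5 eV, is larger than the gap from the HOMO of partner A to the LUMO of partner B at B3LYP-D3(BJ)/def2-SVP, 6.7 eV. The whole step comes with a reaction energy in electronic energy between the minima at the two ends of the path at ωB97M-V/def2-TZVP//B3LYP-D3(BJ)/def2-SVP in the gas phase that comes to -48.8 kcal/mol.

That leaves the height of the saddle point. Bending each partner into its transition-state shape has a price. The electronic distortion energy of partner A at B3LYP-D3(BJ)/def2-SVP in the gas phase, 22.4 kcal/mol, is larger than that of partner B, 11.4 kcal/mol. The 22.4 kcal/mol of electronic energy to distort partner A, the 11.4 kcal/mol of electronic energy to distort partner B and the electronic interaction energy of -17.4 kcal/mol between them add up to the barrier of 16.4 kcal/mol in electronic energy above the separated molecules at B3LYP-D3(BJ)/def2-SVP in the gas phase. The calculation arrives at a 17.7 kcal/mol barrier in electronic energy above the complex of the two partners at ωB97M-V/def2-TZVP//B3LYP-D3(BJ)/def2-SVP in the gas phase. The blind forecast of 24.0 kcal/mol for the barrier in electronic energy above the complex of the two partners at ωB97M-V/def2-TZVP//B3LYP-D3(BJ)/def2-SVP in the gas phase came out 6.3 kcal/mol too high.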